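`Fc1c(F)c(F)c([C+]([CH:6]=[CH2:3])[CH:4]=[CH2:9])c(F)c1F>>Fc1c(F)c(F)c(C2=[CH:4][CH2:9][CH2:3][CH+:6]2)c(F)c1F`

`CC(C)(C)[C+]([CH:6]=[CH2:3])[CH:4]=[CH2:9]>>CC(C)(C)C1=[CH:4][CH2:9][CH2:3][CH+:6]1`

The two reactions shown share their class: either one, taken from left to right as drawn, is a 4 pi electrocyclic ring closure of a pentadienyl cation.

A single group separates the two structures: a pentafluorophenyl group stands in the pentafluorophenyl member, and a tert-butyl group stands in the tert-butyl member. The left-hand side of each reaction is an open chain that runs C3, C6, an unlabelled central carbon, C4, C9. Its central carbon bears the formal positive charge, and C3 and C9 are the methylene ends of the chain. C3-C6 and C4-C9 are drawn as double bonds there. The right-hand side of each reaction is a five-membered carbon ring. C3-C9 is the new bond: it joins the two ends of the chain, so the ring closes. C3-C6 drops to a single bond, and C4-C9 drops to a single bond. The right-hand side draws a new double bond between the central carbon and C4, and the formal positive charge now stands on C6. The changed group is bonded to the central carbon on both sides, as a substituent of the chain on the left and of the ring on the right. The central carbon is bonded to C4 and to C6, so the group sits next to these two atoms on each side, while C3 and C9 lie further off.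

Lower means further towards the negative; at 1.0 kcal/mol or less apart, two reaction energies are too close to call; for both members the reaction energy is taken between the reactant and the product, each at its lowest located minimum, right-hand side less left-hand side; what is compared throughout is the electronic reaction energy at B3LYP-D3(BJ)/def2-SVP; the four numbers rest on the structures optimised in the gas phase.

The pentafluorophenyl member has a reaction energy of -15.1 kcal/mol in the gas phase, the tert-butyl member one of -19.5 kcal/mol; the tert-butyl member's reaction energy is the lower of the two, by 4.4 kcal/mol.

The reaction energies in a conductor-like polarizable continuum model of toluene are -18.1 kcal/mol (the pentafluorophenyl member) and -21.1 kcal/mol (the tert-butyl member); the difference comes to 3.0 kcal/mol, and the lower value belongs to the tert-butyl member.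

The tert-butyl member's reaction energy less the pentafluorophenyl member's equals the energy of an exchange on paper, in which the tert-butyl member's reaction runs forwards and the pentafluorophenyl member's backwards.

The step from the gas phase to the conductor-like model of toluene changes the reaction energy of the pentafluorophenyl member by -3.0 kcal/mol and that of the tert-butyl member by -1.6 kcal/mol; the difference between the two changes by 1.4 kcal/mol, from -4.4 kcal/mol to -3.0 kcal/mol.

From 33 reactions of this class 46 pairs were formed and counted: by size, reaction energies shift by 2.6 kcal/mol in the median and differences change by 1.1 kcal/mol; eight in ten differences change by no more than 2.0 kcal/mol; ranking is possible in the gas phase for 44 pairs: in the conductor-like model of toluene the ranking comes out the same in 43, opposite in none, too close to call in 1; this pair is one of the pairs counted for the class.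

In the case of one more pair from this class, carry the difference in the gas phase over unchanged; eight times out of ten the difference in the conductor-like model of toluene lies within 2.0 kcal/mol of that; the lower member stays the lower in 43 of 44 pairs that can be ranked; for a single reaction energy the median shift is 2.6 kcal/mol: at least twice a difference's 1.1 kcal/mol; the accuracy of the continuum model is not what these counts test.

Carried over unchanged, this pair's difference would be off by 1.4 kcal/mol, within the 2.0 kcal/mol allowed; the ranking is the same both times: the tert-butyl member lies lower in the gas phase and in the conductor-like model of toluene.

How often such an estimate holds was counted on some computed cases of the class; for further cases it may hold less often.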